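`C[C:9]1=[CH:8][S:1][C@@H:4]1Cc1ccccc1`

Which bonds does the step below change, and what stands at its reacting atoms on each side of the arrow? C4 carries a benzyl group and one hydrogen, C9 a methyl group, C8 one hydrogen, and S1 stands between C4 and C8: `C[C:9]1=[CH:8][S:1][C@@H:4]1Cc1ccccc1>>C/[C:9]([CH:8]=[S:1])=[CH:4]\Cc1ccccc1`. The step drawn here, read from left to right, is a four-electron ring opening of a 2H-thiete. The reactant is a four-membered ring of S1, C8, C9 and C4, with a carbon-carbon double bond between C8 and C9 and a stereocentre at C4. The product is an open-chain unsaturated thioaldehyde, with C8 as its thiocarbonyl carbon. S1-C4 breaks, and S1 ends as a terminal atom bonded to C8 alone. Every bond of the product's reacting chain links atoms already bonded in the reactant. S1-C8 rises to a double bond, C9-C4 rises to a double bond, and C8-C9 drops to a single bond. C4 is an alkene carbon in the product, and its stereocentre is gone. The C9-C4 double bond is drawn with the methyl group and the benzyl group on the same side, and with C8 across from the benzyl group. One set of geometries, optimised at B3LYP-D3(BJ)/def2-SVP, serves both levels; each reaction energy is taken between the reactant and the product, each at its lowest located minimum; the comparison is of electronic energies in the gas phase. This step's reaction energy is -3.4 kcal/mol at M06-2X/def2-TZVP and -2.1 kcal/mol at ωB97M-V/def2-TZVP; that is a shift of +1.3 kcal/mol. Within the class, over 106 counted steps, the median shift is +1.4 kcal/mol and eight of ten fall between +0.6 kcal/mol and +2.1 kcal/mol; among those counted, this step lies inside that span. As to a further step of the class, add 1.4 kcal/mol to its reaction energy at M06-2X/def2-TZVP to estimate the one at ωB97M-V/def2-TZVP, allowing 0.8 kcal/mol, that span's farthest reach from its median; such a margin covers the move from one level to the other and says nothing of the error left at the second; the margin, 0.8 kcal/mol, is more than half of the median's 1.4 kcal/mol: the rule tells which way the reaction energy shifts rather than by how much. For this step the rule yields -3.4 kcal/mol plus 1.4 kcal/mol, that is -2.0 kcal/mol, against -2.1 kcal/mol at ωB97M-V/def2-TZVP, 0.1 kcal/mol away, inside the margin; without the median shift the two values lie 1.3 kcal/mol apart.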